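`C/[N+:3]([CH2-:6])=[CH:5]/C#N.C[C:4](C=O)=[CH2:9]>>C[N:3]1[CH2:6][C@:4](C)(C=O)[CH2:9][C@@H:5]1C#N`

`C/[N+:3]([CH2-:6])=[CH:5]/C#N.CC(=O)[C:4](C)=[CH2:9]>>CC(=O)[C@:4]1(C)[CH2:6][N:3](C)[C@H:5](C#N)[CH2:9]1`

One class holds both reactions shown: taken from left to right as drawn, either one is a 1,3-dipolar cycloaddition of an azomethine ylide to an alkene.

The single change between the two structures lies in the alkene: the formyl member carries a formyl group on C4, and the acetyl member carries an acetyl group there. On the left-hand side of each reaction stand two separate molecules. One is the azomethine ylide, with a positive formal charge on N3, a negative one on the methylene end C6, a methyl group on N3 and a cyano group on C5, which is double-bonded to N3. The other is the alkene, whose methylene end is C9 and whose inner carbon C4 also bears a methyl group. On the right-hand side of each stands one uncharged molecule, a five-membered ring with one nitrogen atom. In both members this ring has two bonds that the left-hand side lacks, C5-C9 and C6-C4. C9-C4 drops to a single bond, the carbon-nitrogen double bond of the ylide is drawn single, and the formal charges are gone. The changed group is bonded through its carbonyl carbon directly to C4 on both sides, so it stands on an atom whose bonds change: on the left on the alkene carbon, on the right on the ring carbon between C6 and C9.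

Both reaction energies are defined alike: the difference between the separate, relaxed molecules of the two sides, with the left-hand side subtracted; the reaction energies compared come from the single level B3LYP-D3(BJ)/def2-SVP, for the gas phase; the same structures, optimised at B3LYP-D3(BJ)/def2-SVP, are used for both kinds of energy, and the harmonic frequencies come from that level; lower means further towards the negative; at 1.0 kcal/mol or less apart, two reaction energies are too close to call; the zero-point-corrected energy of a molecule is its electronic energy together with what its harmonic vibrations hold at absolute zero.

In electronic energy, -51.9 kcal/mol is computed as the reaction energy of the formyl member, -52.9 kcal/mol as that of the acetyl member; with a difference of 1.0 kcal/mol no lower member is named.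

In the zero-point-corrected energy the formyl member shows a reaction energy of -47.0 kcal/mol, the acetyl member one of -48.1 kcal/mol; the difference comes to 1.1 kcal/mol, and the lower value belongs to the acetyl member.

On paper, the acetyl member's reaction forwards and the formyl member's backwards add up to an exchange, whose energy is the acetyl member's reaction energy less the formyl member's.

On going from electronic energy to the zero-point-corrected energy the reaction energy of the formyl member shifts by +4.9 kcal/mol, the one of the acetyl member by +4.8 kcal/mol: the difference goes from -1.0 kcal/mol to -1.1 kcal/mol, a change of 0.1 kcal/mol.

In this class, where 381 pairs of 354 reactions are counted, a pair's difference changes by a median of 0.3 kcal/mol, against 5.2 kcal/mol for a reaction energy alone, both as sizes; in eight pairs out of ten the change is 0.6 kcal/mol or less; ranking is possible in electronic energy for 298 pairs: in the zero-point-corrected energy the ranking comes out the same in 289, opposite in none, too close to call in 9; the pairs counted for the class include this pair.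

If a pair is a new one of this class, no correction is applied: the difference in electronic energy is taken over in the zero-point-corrected energy, and eight times out of ten that misses by 0.6 kcal/mol or less; the ranking is kept in 289 of 298 ranked pairs; one reaction energy alone shifts by 5.2 kcal/mol in the median, at least double the 0.3 kcal/mol of a difference; the accuracy of the harmonic treatment is not what these counts test.

This pair's own difference changes by 0.1 kcal/mol between the two settings, within the rule's 0.6 kcal/mol; the call is too close in electronic energy; in the zero-point-corrected energy the lower reaction energy belongs to the acetyl member.

How often such an estimate holds was counted on some computed cases of the class; for further cases it may hold less often.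

With the geometries unchanged, a better level, ωB97M-V/def2-TZVP, gives electronic reaction energies of -59.9 kcal/mol for the formyl member and -60.0 kcal/mol for the acetyl member.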